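At the reactant end of the path stand two partners. One is the sulfine `CC(C)/[CH:8]=[S+:9]/[O-:7]`: C8 carries a hydrogen and an isopropyl group and is joined by a double bond to S9, and S9 in turn carries O7, drawn with a positive charge on sulfur and a negative charge on oxygen. The other is the alkene `[CH2:4]=[CH:6]c1c(F)c(F)c(F)c(F)c1F`: C6 carries a hydrogen and a pentafluorophenyl group, and C4 is the methylene end of the double bond C4-C6.

The step as drawn, with labels on the reacting atoms, is `CC(C)/[CH:8]=[S+:9]/[O-:7].Fc1c(F)c(F)c([CH:6]=[CH2:4])c(F)c1F>>CC(C)[C@H:8]1[S:9][O:7][C@@H:6](c2c(F)c(F)c(F)c(F)c2F)[CH2:4]1`. The step drawn here, read from left to right, is a 1,3-dipolar cycloaddition of a sulfine (a thiocarbonyl oxide) to an alkene.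

The drawing tells which atoms end up joined. The product holds a five-membered ring of three carbons, one sulfur and one oxygen, with the isopropyl group on one ring carbon and the pentafluorophenyl group on another. Two bonds form, C8-C4 and O7-C6. C8-S9 drops to a single bond. C4-C6 drops to a single bond.

Several things are open. Where on the path does the transition state lie, and how high is it? Do C8-C4 and O7-C6 change together or one after the other? And is there an intermediate between the two ends of the path?

Two conventions come in here. What follows is electronic energy at B3LYP-D3(BJ)/def2-SVP in the gas phase wherever nothing else is named, with each barrier counted from the complex of the two partners. By bond order is meant the Wiberg bond order in the IAO basis, by charge the IAO charge.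

The atoms to watch are two pairs: C8 with C4, and O7 with C6. What there is to see in the molecule is the distance within each pair and the bond order that goes with it. At 4% of the stretch of the path in which the bonds change the electronic energy at B3LYP-D3(BJ)/def2-SVP in the gas phase is 7.2 kcal/mol above the complex of the two partners, with C8-C4 at 2.63 Å (bond order 0.08), O7-C6 at 2.71 Å (0.05).

Where does the top of the climb stand? The transition state lies at 41% of the stretch of the path in which the bonds change. Judged by how far the bond changes have come, the transition state is early.

How high is it? The saddle point carries a barrier in electronic energy above the complex of the two partners at B3LYP-D3(BJ)/def2-SVP in the gas phase that comes to 14.7 kcal/mol. Beside it stands a barrier in electronic energy above the complex of the two partners at ωB97M-V/def2-TZVP//B3LYP-D3(BJ)/def2-SVP in the gas phase that comes to 22.7 kcal/mol.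

The two new bonds are next. Do they change together? Along the path C8-C4 changes before O7-C6. C8-C4 is half changed at 43% of the stretch of the path in which the bonds change, and O7-C6 is half changed at 67% of that stretch.

Which of them has come further at the saddle point? At the transition state, O7-C6 is less advanced than C8-C4.

Is there an intermediate on the way? The path runs in one stage.

Beyond the saddle point, the same two pairs of atoms are the ones to look at once more. At 74% of the stretch of the path in which the bonds change the electronic energy at B3LYP-D3(BJ)/def2-SVP in the gas phase is 0.2 kcal/mol above the complex of the two partners, with C8-C4 at 1.63 Å (bond order 0.91), O7-C6 at 2.03 Å (0.56). At 74% of that stretch the path is not yet at its end: the energy there lies 28.9 kcal/mol above the minimum at the product end of the path. The step has a reaction energy of -28.7 kcal/mol in electronic energy between the minima at the two ends of the path at B3LYP-D3(BJ)/def2-SVP in the gas phase. A basis as small as def2-SVP describes oxidised sulfur poorly. On the same geometries the more reliable ωB97M-V/def2-TZVP gives this step a reaction energy of -24.9 kcal/mol.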